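Two molecules meet in this step: `FC(F)(F)c1cccc([N:1]=[N+:2]=[N-:4])c1.N#C[C:9](C#N)=[CH2:3]>>N#C[C:9]1(C#N)[N:4]=[N:2][N:1](c2cccc(C(F)(F)F)c2)[CH2:3]1`. On the azide, N1 carries a benzene ring with a trifluoromethyl group in the meta position, N2 stands in the middle of the chain and N4 is the bare terminal nitrogen. On the alkene, C3 is a methylene end with two hydrogens, while C9 bears two cyano groups and no hydrogen.

Which bonds must change? As drawn, two new bonds form: N1-C3 joins the ring-bearing nitrogen to the methylene end, and N4-C9 joins the terminal nitrogen to the carbon with the two cyano groups. C3-C9, double in the alkene, drops to a single bond, and so does N1-N2, drawn double in the azide. A five-membered ring closes, made of C3, C9, N4, N2 and N1.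

The step drawn here, read from left to right, is a 1,3-dipolar cycloaddition of an azide to an alkene.

Where do the structures come from? The saddle point and the minima on both sides were optimised at B3LYP-D3(BJ)/def2-SVP, and each further level is a single point on those structures. How high is the barrier at each level, and how far do the levels differ for the step as a whole?

What follows is electronic energy at B3LYP-D3(BJ)/def2-SVP in the gas phase, with each barrier counted from the separated molecules, wherever nothing else is named. For the level of the geometry itself, the step has an 11.4 kcal/mol barrier at B3LYP-D3(BJ)/def2-SVP in the gas phase, in electronic energy, above the separated molecules.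

Now the other levels, one at a time. Only the basis set differs at the first single point, which yields a 15.3 kcal/mol barrier at B3LYP-D3(BJ)/def2-TZVP//B3LYP-D3(BJ)/def2-SVP in the gas phase, in electronic energy, above the separated molecules. A second functional on that same basis set gives a 13.5 kcal/mol barrier at PBE0-D3(BJ)/def2-TZVP//B3LYP-D3(BJ)/def2-SVP in the gas phase, in electronic energy, above the separated molecules. A third functional, back on the basis set of the geometry, comes to a 14.2 kcal/mol barrier at ωB97X-D/def2-SVP//B3LYP-D3(BJ)/def2-SVP in the gas phase, in electronic energy, above the separated molecules.

What of the product, the ring with its two cyano groups on C9, set against the separate azide and alkene? The level of the geometry arrives at a -16.4 kcal/mol reaction energy at B3LYP-D3(BJ)/def2-SVP in the gas phase, in electronic energy, between the separate, relaxed molecules of the two sides. With the basis set alone differing, the value is a -10.4 kcal/mol reaction energy at B3LYP-D3(BJ)/def2-TZVP//B3LYP-D3(BJ)/def2-SVP in the gas phase, in electronic energy, between the separate, relaxed molecules of the two sides. The second functional gives a -19.8 kcal/mol reaction energy at PBE0-D3(BJ)/def2-TZVP//B3LYP-D3(BJ)/def2-SVP in the gas phase, in electronic energy, between the separate, relaxed molecules of the two sides, and the third functional comes to a -23.0 kcal/mol reaction energy at ωB97X-D/def2-SVP//B3LYP-D3(BJ)/def2-SVP in the gas phase, in electronic energy, between the separate, relaxed molecules of the two sides.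

How far does each barrier lie from the one at the geometry's own level? The levels come in the same sequence as before. For the basis set alone, set against B3LYP-D3(BJ)/def2-SVP, B3LYP-D3(BJ)/def2-TZVP//B3LYP-D3(BJ)/def2-SVP raises the barrier, counted from the separated molecules, by 3.9 kcal/mol; both barriers are in electronic energy in the gas phase. Then, for the second functional, set against B3LYP-D3(BJ)/def2-SVP, PBE0-D3(BJ)/def2-TZVP//B3LYP-D3(BJ)/def2-SVP raises the barrier, counted from the separated molecules, by 2.1 kcal/mol; both barriers are in electronic energy in the gas phase. The third functional remains: set against B3LYP-D3(BJ)/def2-SVP, ωB97X-D/def2-SVP//B3LYP-D3(BJ)/def2-SVP raises the barrier, counted from the separated molecules, by 2.8 kcal/mol; both barriers are in electronic energy in the gas phase.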